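I start with the drawn step: `C=[N:2][C@@:7](C)(O)[CH2:1][OH:6]>>C=[N:2][CH2:1][C:7](C)(O)[OH:6]`.

The forecaster thought of a swap: N2 and O6 would trade places between C1 and C7. I read the drawing next. C7 carries a methyl group, a hydroxyl group and N2 of the imine. C1 is a methylene carbon that carries O6 and is joined to C7. In the product N2 sits on C1, and C7 holds two hydroxyl groups. C1-N2 and C7-O6 form. C1-O6 and C7-N2 break. That makes two bonds formed and two lost. The carbon-carbon bond between C1 and C7 stays. The ring of the transition state holds four atoms: C1, C7, N2 and O6.

Back to the forecaster. The forecaster reasoned that both moving atoms would have to bridge the two carbons at once. The forecaster pictured each one partly bound to both carbons. It thought this would cost a great deal of bond strength. The forecaster thought the methyl and hydroxyl groups on C7 would help a little as N2 left. It concluded that no low-energy path would be open. The forecaster judged reactant and product to be close in stability. It reasoned that the transition state should be roughly symmetric. It expected C7-N2 and C7-O6 to be stretched to about the same partial-bond distance. It concluded that the transition state would be central.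

Now I turn to the calculation. I need a convention for the energies. The level is ωB97M-V/def2-TZVP//B3LYP-D3(BJ)/def2-SVP in the gas phase and the energies are given in electronic energy, unless something else is named; a barrier is counted from the minimum at the reactant end of the path. I take the two ends of the path next. The step carries a -4.5 kcal/mol reaction energy in electronic energy between the minima at the two ends of the path at ωB97M-V/def2-TZVP//B3LYP-D3(BJ)/def2-SVP in the gas phase. At this level the product lies further below the reactant than the forecaster's guess of close stability suggested. Then the top of the path. The climb comes out as a barrier in electronic energy above the minimum at the reactant end of the path at ωB97M-V/def2-TZVP//B3LYP-D3(BJ)/def2-SVP in the gas phase that comes to 95.5 kcal/mol. The blind forecast of 55.0 kcal/mol for the barrier in electronic energy above the minimum at the reactant end of the path at ωB97M-V/def2-TZVP//B3LYP-D3(BJ)/def2-SVP in the gas phase was 40.5 kcal/mol too low.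

Energy is done, and I go to the structure at the top. The optimised structure has a single imaginary frequency of 809i cm-1. The path runs in one stage. What moves in that mode? Of the stretching of the four forming and breaking bonds in the imaginary mode, C1-N2 makes up 42%. Of the stretching of the four forming and breaking bonds in the imaginary mode, C1-O6 makes up 42%. Then come the two bonds at C7: of the stretching of the four forming and breaking bonds in the imaginary mode, C7-O6 makes up 9%, and of the stretching of the four forming and breaking bonds in the imaginary mode, C7-N2 makes up 6%.

I measure C7 next. C7-N2 is the bond that breaks there. The reactant end holds C7-N2 measuring 1.45 Å at the reactant end of the path, and the transition state holds C7-N2 measuring 2.40 Å at the transition state. The forecast of 1.95 Å for C7-N2 was 0.45 Å too short. I go on to the partner at the same carbon. C7-O6 is the bond that forms there. The product end holds C7-O6 measuring 1.41 Å at the product end of the path, and the transition state holds C7-O6 measuring 2.08 Å at the transition state. The forecast of 1.95 Å for C7-O6 was 0.13 Å too short, which counts as a hit.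

C1 gets the same treatment. Its breaking bond is C1-O6, and its forming bond is C1-N2. In the calculation the reactant end holds C1-O6 measuring 1.40 Å at the reactant end of the path, and the transition state holds C1-O6 measuring 1.83 Å at the transition state. On the nitrogen side, the product end holds C1-N2 measuring 1.44 Å at the product end of the path, and the transition state holds C1-N2 measuring 2.11 Å at the transition state.

I need one more convention. The bond orders are of Wiberg's kind, in the IAO basis and the charges are IAO charges, at B3LYP-D3(BJ)/def2-SVP. How far has each bond come at the top? I take the breaking pair. The bond order of C1-O6 at the transition state, 0.46, is larger than that of C7-N2, 0.14. The forming pair comes next. The bond order of C1-N2 at the transition state, 0.33, is larger than that of C7-O6, 0.26. I turn those orders into progress, bond by bond. C7-N2 stands at 86% of its change in bond order at the transition state, and C1-O6 stands at 54% of its change in bond order. C1-N2 stands at 31% of its change in bond order, and C7-O6 stands at 25% of its change in bond order. I want one figure for all four. On average the four forming and breaking bonds stand at 49% of their change in bond order. The blind forecast that the transition state would be central holds: the transition state is central.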